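Notes to self, starting at the reactant end of the path, where every bond is still as drawn on the left: `O=c1o[c:4](C(F)(F)F)[cH:3][cH:9][cH:5]1.FC(F)(F)[C:8]#[CH:1]>>O=C1O[C@@:4]2(C(F)(F)F)[CH:3]=[CH:9][C@@H:5]1[CH:1]=[C:8]2C(F)(F)F`.

As drawn, from left to right, this step is a Diels-Alder reaction of a 2-pyrone with an alkyne.

The pyrone on its own is `O=c1o[c:4](C(F)(F)F)[cH:3][cH:9][cH:5]1`: a six-membered ring of five carbons and one oxygen, with a carbonyl group on a ring carbon bonded to that oxygen. Going round from the ring oxygen the other way, the atoms are C4, C3, C9 and C5, and C5 is bonded to the carbonyl carbon. Write the ring with alternating bonds and C3-C4 and C5-C9 are its two carbon-carbon double bonds, with the single bond C9-C3 between them. C4 carries a trifluoromethyl group and is bonded to the ring oxygen. C3 and C9 each carry one hydrogen. C5 carries one hydrogen too, and its other ring neighbour is the carbonyl carbon.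

The alkyne is `FC(F)(F)[C:8]#[CH:1]`, with a hydrogen on C1 and a trifluoromethyl group on C8.

Now across the arrow. Two bonds form and none breaks. C5-C1 forms between two carbons that each carry one hydrogen. C4-C8 forms between the two carbons that each carry a trifluoromethyl group. C3-C4 drops to a single bond, C5-C9 drops to a single bond, and C9-C3 rises to a double bond. The triple bond C1-C8 drops to a double bond.

The product is `O=C1O[C@@:4]2(C(F)(F)F)[CH:3]=[CH:9][C@@H:5]1[CH:1]=[C:8]2C(F)(F)F`. C4 and C5 are its bridgeheads, joined by three bridges of two atoms each: C3 and C9 with their double bond, C1 and C8 with theirs, and the ring oxygen with the carbonyl carbon. C4 is bonded to the ring oxygen, the trifluoromethyl carbon, C3 and C8. C5 keeps its hydrogen and is bonded to the carbonyl carbon, C9 and C1. C4 and C5 are the two stereocentres as drawn. The hydrogens on C1, C3 and C9 stay where they were, and so do the trifluoromethyl groups on C4 and C8.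

What I want from the path is how far C5-C1 and C4-C8 have come at the saddle point.

Counted from the complex of the two partners, the energies are electronic, at B3LYP-D3(BJ)/def2-SVP in the gas phase; how far a bond has come is measured by the share made of its change in Wiberg bond order from end to end of the path.

The step has a barrier of 25.8 kcal/mol and a reaction energy of -33.8 kcal/mol.

The saddle point in numbers: C5-C1 2.17 Å (bond order 0.35) and C4-C8 2.35 Å (bond order 0.28).

There the two forming bonds have come 32% of their way on the mean; in its class, 157 steps computed alike, the median is 33% and eight of ten lie between 31% and 35%: this step lies at the lower edge of that span, within a point of its end.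

Halved at the median of their reaction energies, -31.9 kcal/mol, these steps show a median of 32% at the saddle points of the more downhill half and of 34% in the other half: in this class the bonds have come less far at the saddle points of the more downhill steps; this step is of the more downhill half.

Its class beside two others computed alike, in the order of their median reaction energies; each gives that median and the median of how far the bonds have come at the saddle points: 244 steps of the kind a [4+2] cycloaddition of an alpha-oxoketene with an alkyne to a 4H-pyran-4-one: -58.4 kcal/mol, 24%; this step's own class, 157 steps: -31.9 kcal/mol, 33%; 386 steps of the kind a cheletropic loss of carbon monoxide from a cyclic ketone to a diene: +28.9 kcal/mol, 58%.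

A next step of this step's class has 2 points to allow for around the class's median: eight of ten or more of its steps keep within that; less far the more downhill that next step is.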